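`[CH2:6]=[CH2:4].O=[CH2:9]`

I start with the ring. Four atoms carry every change: C6, C4, C9 and H9, and at the saddle point these reacting atoms close a ring of four. I check that against the structures. The alkene is `[CH2:6]=[CH2:4]`. The aldehyde is `O=[CH2:9]`. The product is `O=[CH:9][CH2:4][CH3:6]`.

Now the bonds, one at a time. C4-C9 forms. That joins the carbonyl carbon to one end of the alkene. C6-H9 forms. That puts the hydrogen on the other end. C9-H9 breaks. That is the hydrogen leaving the carbonyl carbon. C4-C6 drops to a single bond. Two bonds form and one breaks, in the same step. The oxygen stays on C9 and keeps its double bond as drawn. Good, the step is clear.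

Next I need energies, and a convention for them. Here it is: barriers are counted from the separated molecules; unless something else is named they are given in electronic energy, in the gas phase, at B3LYP-D3(BJ)/def2-SVP. The saddle point and the minima on both sides were optimised at that level. Every other level is a single point on those structures.

How high is the barrier at the geometry's own level? The calculation finds a 44.7 kcal/mol barrier in electronic energy above the separated molecules at B3LYP-D3(BJ)/def2-SVP in the gas phase.

What do the other levels give? I take them by name, one after another. Leaving out the dispersion term gives a 47.4 kcal/mol barrier in electronic energy above the separated molecules at B3LYP/def2-SVP//B3LYP-D3(BJ)/def2-SVP in the gas phase. Next comes a 46.3 kcal/mol barrier in electronic energy above the separated molecules at M06-2X/def2-TZVP//B3LYP-D3(BJ)/def2-SVP in the gas phase. The remaining level yields a 47.4 kcal/mol barrier in electronic energy above the separated molecules at ωB97M-V/def2-TZVP//B3LYP-D3(BJ)/def2-SVP in the gas phase.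

Now the shifts, in the same order. On the dispersion term, at B3LYP-D3(BJ)/def2-SVP, in electronic energy, the D3(BJ) dispersion term lowers the barrier, counted from the separated molecules, by 2.8 kcal/mol. Then the next level: set against B3LYP-D3(BJ)/def2-SVP, M06-2X/def2-TZVP//B3LYP-D3(BJ)/def2-SVP raises the barrier, counted from the separated molecules, by 1.7 kcal/mol, both in electronic energy in the gas phase. And for the remaining one, set against B3LYP-D3(BJ)/def2-SVP, ωB97M-V/def2-TZVP//B3LYP-D3(BJ)/def2-SVP raises the barrier, counted from the separated molecules, by 2.7 kcal/mol, both in electronic energy in the gas phase.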